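In the reactant `COC(OC)[C@H:7]1[CH2:2][CH:9]=[N:8]1`, C7 bears a dimethoxymethyl group: one carbon outside the ring, attached directly to C7, that carries a hydrogen and two methoxy groups. The two oxygen atoms of this acetal carbon stand two bonds away from C7. C7 also carries one hydrogen and is the stereocentre of the molecule as drawn. C2 is a methylene carbon with two hydrogens, C9 carries one hydrogen, and N8 carries neither hydrogen nor substituent. The dimethoxymethyl group is therefore the one group other than hydrogen on the ring, and C2 and N8 are the ring neighbours of the carbon that bears it.

The reaction as drawn is `COC(OC)[C@H:7]1[CH2:2][CH:9]=[N:8]1>>COC(OC)/[CH:7]=[N:8]\[CH:9]=[CH2:2]`.

The step drawn here, read from left to right, is a four-electron ring opening of a 1-azetine.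

The ring of the reactant has four members: N8 is joined to C7, C7 to C2, C2 to C9, and C9 to N8 by the double bond. One bond breaks, C2-C7, the ring bond between the substituted carbon and the methylene carbon. No new bond forms between atoms that were unconnected, and the other three changes are changes of order. C2-C9, a single bond in the reactant, rises to a double bond. N8-C7, also single in the reactant, rises to a double bond. C9-N8 drops to a single bond. The four electrons of the class can be counted on the drawing: one pair in C2-C7 and the pi pair of the C9-N8 double bond.

The product `COC(OC)/[CH:7]=[N:8]\[CH:9]=[CH2:2]` is an open chain in which the four former ring atoms run in the sequence C7, N8, C9, C2. C7 is doubly bonded to N8, N8 is singly bonded to C9, and C9 is doubly bonded to C2, which closes the chain as a methylene end. Reactant and product are isomers, and the stereocentre at C7 is gone in the product as drawn. The acetal carbon, its two methoxy groups and all the hydrogens stay on the atoms that bear them in the reactant.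

How far a bond has come means the share that it has made of its change in Wiberg bond order between the path's two ends; energies are electronic, at B3LYP-D3(BJ)/def2-SVP, in the gas phase, counted from the minimum at the reactant end of the path. 37.3 kcal/mol up to the saddle point, -4.1 kcal/mol from end to end of the path. The saddle point in numbers: C2-C7 2.14 Å (bond order 0.55). 47%: so far the breaking bond has come at the saddle point; over 284 steps of the class, computed alike, the median is 46%, and the middle eight tenths run from 44% to 50%: this step lies inside that span. Up to a reaction energy of -6.2 kcal/mol, their median, these steps make up the more downhill half, with saddle points at a median of 45%; the other half at 47%: in this class the bonds have come less far at the saddle points of the more downhill steps; this step is of the less downhill half. Three classes, computed alike and ordered by their median reaction energies, each with that median and, behind it, the median of how far the bonds have come at its saddle points: 45 steps of the kind an addition of a singlet carbene to an alkyne (a cyclopropene forms): -66.8 kcal/mol, 26%; 94 steps of the kind a six-electron ring closure of a dienylketene to a cyclohexa-2,4-dienone: -28.2 kcal/mol, 28%; this step's own class, 284 steps: -6.2 kcal/mol, 46%. Eight of ten or more of the steps of this step's class keep within 4 points of its median; allow for as much on a next step of the class; less far the more downhill that next step is.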